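Student: How do these two molecules become one ring, and what happens on the way?

Tutor: Start at the reactant end, with the step as drawn: `Brc1ccc([C:9]#[N+:4][CH2-:8])cc1.FC(F)(F)[C:1]#[N:3]>>FC(F)(F)[C:1]1=[N:3][CH2:8][N:4]=[C:9]1c1ccc(Br)cc1`. Read the left side atom by atom. In the molecule that holds the bromine atom, C9 carries a benzene ring, and C9 is triple-bonded to N4. N4 bears a formal positive charge and is joined to C8, a methylene end with a formal negative charge. The chain of three atoms C9, N4 and C8 has C9 and C8 at its two ends. In the other molecule, C1 carries the trifluoromethyl group and is triple-bonded to N3.

Now read the right side. The product holds a five-membered ring. Going round it, the atoms are C1, N3, C8, N4 and C9. Two bonds form: C9-C1 and C8-N3. C9 is the end of the chain that bonds to C1, and C8 is the end that bonds to N3. C1-N3 is drawn triple on the left and double on the right. C9 and N4 are double-bonded on the right, and N4 and C8 carry no formal charge there. The trifluoromethyl group stays on C1, and the benzene ring stays on C9.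

As drawn, from left to right, this step is a 1,3-dipolar cycloaddition of a nitrile ylide to a cyano group.

Three things are open: where the transition state lies, how high it stands, and how the new distances look along the path. In what comes, the level is B3LYP-D3(BJ)/def2-SVP in the gas phase, the energies are given in electronic energy and a barrier is counted from the complex of the two partners, unless something else is named. Also, the bond orders are of Wiberg's kind, in the IAO basis. The path has a single stage.

Where does the transition state lie? The transition state is reached at 30% of the stretch of the path in which the bonds change. Judged by how far the bond changes have come at the transition state, 18% on average (under 40% early, over 60% late), the transition state is early; the per cent of the stretch says where it lies on the way, which is another measure.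

How high does that transition state stand? The climb comes out as a 2.3 kcal/mol barrier in electronic energy above the complex of the two partners at B3LYP-D3(BJ)/def2-SVP in the gas phase. Beside it stands a 3.7 kcal/mol barrier in electronic energy above the complex of the two partners at ωB97M-V/def2-TZVP//B3LYP-D3(BJ)/def2-SVP in the gas phase.

Next look at the atom pairs C9 and C1, and C8 and N3. At 49% of the stretch of the path in which the bonds change, the electronic energy at B3LYP-D3(BJ)/def2-SVP in the gas phase is 0.1 kcal/mol below the complex of the two partners, with C9-C1 at 2.08 Å (bond order 0.45), C8-N3 at 2.28 Å (0.34).

What stands between these same atoms near the close of the stretch? At 98% of that stretch the energy is -50.7 kcal/mol, with C9-C1 at 1.62 Å (bond order 0.96), C8-N3 at 1.52 Å (0.97).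

At 98% of that stretch the path is not yet at its end: the energy there lies 12.0 kcal/mol above the minimum at the product end of the path. The calculation finds a -62.7 kcal/mol reaction energy in electronic energy between the minima at the two ends of the path at B3LYP-D3(BJ)/def2-SVP in the gas phase.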